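In `CCC[Si-:7](CCC)[S@H+:2]CC>>CCC[SiH:7](CCC)[S:2]CC`, the bond to be made is Si7-H2 and the bond to be broken is S2-H2. The step drawn here, read from left to right, is a shift of a hydrogen from sulfur to silicon in the Lewis adduct of a silylene with a single thiol molecule, the second half of the insertion into the S-H bond, computed in the gas phase. The reactant is a single molecule, neutral overall, with opposite formal charges on two neighbouring atoms. Si7 holds the negative charge and bears three substituents as drawn: two n-propyl groups and S2. It carries no hydrogen. S2 holds the positive charge and also bears three substituents: Si7, an ethyl group and H2. These three groups differ from one another, and the drawing gives S2 a defined configuration. A single bond joins the two charged atoms. H2 stands two bonds away from Si7 through S2, so the hydrogen changes partner between two atoms that are already bonded to each other. The product carries no formal charge: the new Si7-H2 bond gives Si7 a fourth substituent beside its two n-propyl groups and S2, and S2 now bears only Si7 and the ethyl group. The class here is one where one molecule passes through the saddle point; the barriers stand above the reactant at its lowest located minimum, and B3LYP-D3(BJ)/def2-SVP supplied energies, geometries and harmonic frequencies, for an ideal gas at 298.15 K and 1 atm. To the electronic barrier are added the changes in zero-point energy and thermal enthalpy and the entropy term, which is minus the temperature times the change in entropy. A correction of -1.9 kcal/mol leads from this step's barrier of 11.8 kcal/mol in electronic energy to 9.9 kcal/mol in free energy. 141 steps of the class are counted: their median correction is -2.2 kcal/mol, and four of five run from -2.8 kcal/mol to -1.7 kcal/mol; this step's correction lies inside that range. An estimate for a further step of the class: its electronic barrier with 2.2 kcal/mol taken off, give or take 0.6 kcal/mol; at least four counted steps in five bear that out. Checked on this step itself: 9.6 kcal/mol from the rule, 9.9 kcal/mol from the calculation, a distance of 0.3 kcal/mol, inside the margin.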